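What can be read off the drawings before any energy is named? In the cyclopropyl member, `C[SiH:6](C)[O:2]/[CH:7]=[CH:4]\[CH:8]=[N:3]\C1CC1`, a dimethylsilyl group sits on O2. O2 is bonded to C7, and the chain C7, C4, C8 ends in the imine nitrogen N3, which carries the cyclopropyl ring. The isopropyl member, `CC(C)/[N:3]=[CH:8]/[CH:4]=[CH:7]\[O:2][SiH:6](C)C`, has the same chain and the same silyl group, with an isopropyl group on N3. The reaction moves silicon from oxygen to nitrogen: N3-Si6 forms and O2-Si6 breaks, giving `C[SiH](C)N(/C=C\C=O)C1CC1` in the cyclopropyl case and `CC(C)N(/C=C\C=O)[SiH](C)C` in the isopropyl case. The one change therefore stands on an atom that gains a bond.

What should a group on that atom do to the barrier? The forecaster pictured the two methyls of the isopropyl group splaying outward toward the methyls on silicon. It thought the cyclopropyl carbons would stay pinned back in their small ring. It reasoned that the ring should also stabilize the positive character developing on nitrogen. It judged that these two effects should outweigh a slight inductive withdrawal by the ring. It expected the cyclopropyl member to have the lower barrier, and it guessed a definite gap between the two.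

The level is ωB97M-V/def2-TZVP//B3LYP-D3(BJ)/def2-SVP in the gas phase and the energies are given in electronic energy, unless something else is named; a barrier is counted from the reactant at its lowest located minimum. The blind forecast that the cyclopropyl member would have the lower barrier does not hold: the barrier in electronic energy above the reactant at its lowest located minimum at ωB97M-V/def2-TZVP//B3LYP-D3(BJ)/def2-SVP in the gas phase for the cyclopropyl member, 8.0 kcal/mol, is higher than that for the isopropyl member, 5.6 kcal/mol. On the size of the difference, the blind forecast of 1.5 kcal/mol for the gap by which the cyclopropyl member would lie below the other, both barriers taken in electronic energy above the reactant at its lowest located minimum at ωB97M-V/def2-TZVP//B3LYP-D3(BJ)/def2-SVP in the gas phase, came out 3.9 kcal/mol too large.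

What does the swap of groups do, counted from one member to the other? In the calculation, the barrier in electronic energy above the reactant at its lowest located minimum at ωB97M-V/def2-TZVP//B3LYP-D3(BJ)/def2-SVP in the gas phase of the isopropyl member lies 2.4 kcal/mol below that of the cyclopropyl member.

Does a barrier alone say enough? The saddle points have to be looked at as well. Bond orders are Wiberg bond orders in the IAO basis, at B3LYP-D3(BJ)/def2-SVP. The group sits on N3, and the bond to ask about is N3-Si6, weighed against O2-Si6. How do these two bonds stand in each member? In the optimised structures, at the transition state of the cyclopropyl member, N3-Si6 is further along than O2-Si6, and at the transition state of the isopropyl member, O2-Si6 is less advanced than N3-Si6.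

Statements of that kind leave the sizes open. How long are the two bonds, and what share of its change in bond order has each made? Here the calculation finds that the two members are about the same in the N3-Si6 distance, the O2-Si6 distance, the share of its change in bond order that N3-Si6 has made and the share of its change in bond order that O2-Si6 has made, all at the transition state.

And where on the path does each saddle point sit? The transition state is central in both members.

What of the end of the step, with silicon on N3? For the two sides of the reaction, the reaction energy in electronic energy between the separate, relaxed molecules of the two sides at ωB97M-V/def2-TZVP//B3LYP-D3(BJ)/def2-SVP in the gas phase for the cyclopropyl member, 2.6 kcal/mol, and that for the isopropyl member, 2.1 kcal/mol, are about the same.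

A sceptic still asks what the method used for the geometries says of the two barriers. The barrier in electronic energy above the reactant at its lowest located minimum at B3LYP-D3(BJ)/def2-SVP in the gas phase for the cyclopropyl member, 6.0 kcal/mol, is higher than that for the isopropyl member, 3.0 kcal/mol.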